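We start with what sits on the reacting atoms in `N#CC[N:1]=[N+:5]=[N-:2].COCC[C:7]#[CH:3]>>COCC[c:7]1[n:2][n:5][n:1](CC#N)[cH:3]1`. N1 carries a cyanomethyl group, whose cyano group stands one carbon away from N1. N5 is the central nitrogen of the azide and N2 its terminal one. On the alkyne, C3 is the terminal carbon with its hydrogen, and C7 bears a methoxyethyl chain. Reading across the arrow, N1-C3 forms and N2-C7 forms. The drawn product carries a five-membered ring of three nitrogens and two carbons.

As drawn, from left to right, this step is a 1,3-dipolar cycloaddition of an azide to an alkyne.

How high should the climb be? The forecaster reasoned that the cyano group would draw electron density out of the azide and slightly hinder its attack on the alkyne. It thought the methoxyethyl chain would be nearly neutral. The barrier should then lie above that of a simple alkyl azide with a simple terminal alkyne. And the reaction energy? The forecaster reasoned that two pi bonds would give way to two sigma bonds and that the new ring would gain stabilisation. The reaction energy should therefore be negative.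

The setting, unless another is named: electronic energy, ωB97M-V/def2-TZVP//B3LYP-D3(BJ)/def2-SVP, the gas phase, with a barrier measured from the separated molecules. For the saddle point of this step the calculation finds a barrier of 20.2 kcal/mol at ωB97M-V/def2-TZVP//B3LYP-D3(BJ)/def2-SVP in the gas phase, in electronic energy, above the separated molecules. The blind forecast of 24.5 kcal/mol for the barrier in electronic energy above the separated molecules at ωB97M-V/def2-TZVP//B3LYP-D3(BJ)/def2-SVP in the gas phase lies 4.3 kcal/mol over the calculated value.

Let us walk from the bare electronic energy through the other kinds of energy for this same saddle point. We begin with a barrier of 21.0 kcal/mol at ωB97M-V/def2-TZVP//B3LYP-D3(BJ)/def2-SVP in the gas phase, in electronic energy with zero-point energy, above the separated molecules. Next stands a barrier of 20.6 kcal/mol at ωB97M-V/def2-TZVP//B3LYP-D3(BJ)/def2-SVP in the gas phase, in enthalpy, above the separated molecules. Then we write down a barrier of 32.9 kcal/mol at ωB97M-V/def2-TZVP//B3LYP-D3(BJ)/def2-SVP in the gas phase, in free energy (harmonic, 1 atm), above the separated molecules. With the low modes treated apart, we have a barrier of 34.3 kcal/mol at ωB97M-V/def2-TZVP//B3LYP-D3(BJ)/def2-SVP in the gas phase, in free energy (low modes after Grimme, 1 atm), above the separated molecules. The standard state of a free energy for dissolved molecules is a fixed concentration of each species, the molar scale, in place of a fixed pressure. On that scale we write a barrier of 31.1 kcal/mol at ωB97M-V/def2-TZVP//B3LYP-D3(BJ)/def2-SVP in the gas phase, in free energy (harmonic, 1 M), above the separated molecules. Beside it stands a barrier of 32.4 kcal/mol at ωB97M-V/def2-TZVP//B3LYP-D3(BJ)/def2-SVP in the gas phase, in free energy (low modes after Grimme, 1 M), above the separated molecules.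

Now we hold the geometries fixed and change the method. With the saddle point and the minima on both sides kept as optimised at B3LYP-D3(BJ)/def2-SVP, the barrier in electronic energy above the separated molecules in the gas phase comes to 13.8 kcal/mol at B3LYP-D3(BJ)/def2-SVP, 18.0 kcal/mol at B3LYP-D3(BJ)/def2-TZVP, 17.9 kcal/mol at M06-2X/6-31G(d), 22.3 kcal/mol at ωB97X-D/def2-TZVP and 20.2 kcal/mol at ωB97M-V/def2-TZVP. For a start, with B3LYP-D3(BJ)/def2-SVP as the reference, B3LYP-D3(BJ)/def2-TZVP//B3LYP-D3(BJ)/def2-SVP gives a barrier, counted from the separated molecules, that is 4.2 kcal/mol higher, in electronic energy in the gas phase. Next, with B3LYP-D3(BJ)/def2-SVP as the reference, M06-2X/6-31G(d)//B3LYP-D3(BJ)/def2-SVP gives a barrier, counted from the separated molecules, that is 4.1 kcal/mol higher, in electronic energy in the gas phase. And finally, with B3LYP-D3(BJ)/def2-SVP as the reference, ωB97X-D/def2-TZVP//B3LYP-D3(BJ)/def2-SVP gives a barrier, counted from the separated molecules, that is 8.5 kcal/mol higher, in electronic energy in the gas phase.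

Where does the step lead? The path ends at a -72.7 kcal/mol reaction energy at ωB97M-V/def2-TZVP//B3LYP-D3(BJ)/def2-SVP in the gas phase, in electronic energy, between the minima at the two ends of the path. The board also takes a -71.4 kcal/mol reaction energy at B3LYP-D3(BJ)/def2-SVP in the gas phase, in electronic energy, between the minima at the two ends of the path. The last entry is a -75.0 kcal/mol reaction energy at ωB97M-V/def2-TZVP//B3LYP-D3(BJ)/def2-SVP in the gas phase, in electronic energy, between the separate, relaxed molecules of the two sides. The blind forecast of -56.0 kcal/mol for the reaction energy in electronic energy between the separate, relaxed molecules of the two sides at ωB97M-V/def2-TZVP//B3LYP-D3(BJ)/def2-SVP in the gas phase lies 19.0 kcal/mol over the calculated value.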